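Look at what is drawn, and start with the groups on and next to the reacting atoms: `COC[C:6]([C-:4](C(F)(F)F)[N+:1](C)=[CH2:2])=[O:7]>>COC[C:6]1=[C:4](C(F)(F)F)[N:1](C)[CH2:2][O:7]1`. The step drawn here, read from left to right, is a ring closure of an acyl azomethine ylide to a 4-oxazoline.

Which groups do you find there? C4 carries a trifluoromethyl group, and N1 carries a methyl group. C6 carries a methoxymethyl group. C2 is a methylene end, and O7 is the oxygen of the carbonyl group at C6.

What is the molecule on the left? It is an open chain with two formal charges, minus on C4 and plus on N1. You will find two double bonds at its ends: N1 to C2 and C6 to O7.

And the molecule on the right? It carries no formal charge. It holds a five-membered ring with one nitrogen and one oxygen in it, and the ring has one double bond.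

Which bond is new on the right? C2-O7 forms, and this is the bond that closes the ring. Which bonds are gone? None is drawn as broken outright. What you see instead is a change of bond type at three places. N1-C2 drops to a single bond. C6-O7 drops to a single bond as well. C4-C6 rises to a double bond, and the charges on C4 and N1 are gone.

In this class one molecule becomes another; everything here is at B3LYP-D3(BJ)/def2-SVP in the gas phase, the geometries and harmonic frequencies too; a reaction energy here is the product side's energy less the reactant side's, taken between the reactant and the product, each at its lowest located minimum; each species counts as an ideal gas at 1 atm, 298.15 K; what is called the entropy term is minus the temperature times the change of entropy: plus where entropy is lost, minus where it is gained. This step's reaction energy is -9.4 kcal/mol in electronic energy and -8.3 kcal/mol in free energy: a correction of +1.1 kcal/mol. The entropy term alone comes to +0.2 kcal/mol: as many molecules leave as entered, and what changes is mostly vibration; beside the entropy term stands +0.9 kcal/mol of zero-point energy and thermal enthalpy. Taking every class together, over 17,607 computed steps in which one molecule becomes another, none larger than 26 non-hydrogen atoms, the corrections have their median at +0.1 kcal/mol; -1.6 kcal/mol to +3.1 kcal/mol holds four in five; for a step whose class is not counted, that gives the rule by the count of molecules: the electronic reaction energy as it stands, margin 3.0 kcal/mol. In this one class 55 steps are counted: median correction +1.3 kcal/mol, four fifths of them between +0.8 kcal/mol and +1.8 kcal/mol; this step's own correction lies inside that range. With the class known, add 1.3 kcal/mol to a further step's electronic reaction energy to get the one in free energy, with a margin of 0.5 kcal/mol (how far that range reaches from its median: at least four in five of the counted steps stay within that margin); what the margin covers is the correction's spread, not the error of a reaction energy. Worked on this step, the rule by the count of molecules keeps -9.4 kcal/mol; the calculation has -8.3 kcal/mol; the two lie 1.1 kcal/mol apart, inside the count's margin of 3.0 kcal/mol. The class's rule on this step: -9.4 kcal/mol plus 1.3 kcal/mol gives -8.1 kcal/mol, which lies 0.2 kcal/mol from the computed -8.3 kcal/mol, inside the class's margin of 0.5 kcal/mol; the nearer estimate is the class's.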